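`Br[c:9]1[cH:7][cH:8]o[cH:2]1.C[C:1](C#N)=[CH2:6]`

I start with the ring. Six atoms carry all the change: C8, C7, C9 and C2 of the furan `Br[c:9]1[cH:7][cH:8]o[cH:2]1`, and C1 and C6 of the alkene `C[C:1](C#N)=[CH2:6]`. C9 bears the bromine. C1 bears the methyl group and the cyano group. C6 is the methylene end. C8 and C2 both sit next to the ring oxygen, and they are the two ends at which the furan joins the alkene.

Now the fork. The alkene can be laid on in two senses. On the meta paths, C8-C6 forms and C2-C1 forms. On the para paths, C8-C1 forms and C2-C6 forms. In each sense C7-C9 rises to a double bond, C2-C9 and C7-C8 drop to single bonds, and the alkene bond between C1 and C6 drops to a single bond. Each sense comes as endo and as exo. That gives four paths: endo meta, endo para, exo meta, exo para. One of them written out: `Br[c:9]1[cH:7][cH:8]o[cH:2]1.C[C:1](C#N)=[CH2:6]>>C[C@@:1]1(C#N)[C@H:2]2O[C@H:8]([CH:7]=[C:9]2Br)[CH2:6]1`.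

My questions. How long are the two new bonds at each saddle point? Which of the two has come further? How high is each barrier from the common start?

I take endo meta. Here C8-C6 at the transition state of the endo meta path, 1.99 Å, is shorter than C2-C1, 2.33 Å. For progress I need a convention: the bond orders are of Wiberg's kind, in the IAO basis, at B3LYP-D3(BJ)/def2-SVP. On that measure C8-C6 has covered 54% of the way to its product bond order at the transition state of the endo meta path, and C2-C1 has covered 35% of the way to its product bond order.

I move to endo para. Its saddle point has lengths of 2.39 Å for C8-C1 and 1.95 Å for C2-C6 at the transition state of the endo para path. As for the sequence, at the transition state of the endo para path, C2-C6 is further along than C8-C1.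

Exo meta next. The optimised structure shows lengths of 1.94 Å for C8-C6 and 2.38 Å for C2-C1 at the transition state of the exo meta path, and at the transition state of the exo meta path, C8-C6 is further along than C2-C1.

Exo para comes after that. I find lengths of 2.43 Å for C8-C1 and 1.91 Å for C2-C6 at the transition state of the exo para path, and at the transition state of the exo para path, C8-C1 is less advanced than C2-C6.

One thing I read off the labels. Each bond just named as the advanced one ends at C6, the methylene end. Where along the way do the saddle points sit? In the calculation, the transition state is central in all four paths.

Now the energies. A word on bookkeeping: energies are given in electronic energy at ωB97M-V/def2-TZVP//B3LYP-D3(BJ)/def2-SVP in the gas phase, unless something else is named, and a barrier is counted from the separated molecules.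

Endo meta has a 21.5 kcal/mol barrier in electronic energy above the separated molecules at ωB97M-V/def2-TZVP//B3LYP-D3(BJ)/def2-SVP in the gas phase on the endo meta path. I turn the alkene round and keep endo: going from the endo meta path to the endo para path lowers the barrier in electronic energy above the separated molecules at ωB97M-V/def2-TZVP//B3LYP-D3(BJ)/def2-SVP in the gas phase by 1.6 kcal/mol, from 21.5 kcal/mol to 19.9 kcal/mol. I set endo para against exo meta: the barrier in electronic energy above the separated molecules at ωB97M-V/def2-TZVP//B3LYP-D3(BJ)/def2-SVP in the gas phase on the endo para path, 19.9 kcal/mol, is lower than that on the exo meta path, 21.0 kcal/mol. Exo para shows a 20.2 kcal/mol barrier in electronic energy above the separated molecules at ωB97M-V/def2-TZVP//B3LYP-D3(BJ)/def2-SVP in the gas phase on the exo para path. Over the four paths the calculation gives a range of 1.6 kcal/mol between the lowest and the highest value of the barrier in electronic energy above the separated molecules at ωB97M-V/def2-TZVP//B3LYP-D3(BJ)/def2-SVP in the gas phase in the series.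

What lies at the end of each path? Endo para comes to a reaction energy on the endo para path of -15.9 kcal/mol in electronic energy between the separate, relaxed molecules of the two sides at ωB97M-V/def2-TZVP//B3LYP-D3(BJ)/def2-SVP in the gas phase. Exo para comes to a reaction energy on the exo para path of -14.8 kcal/mol in electronic energy between the separate, relaxed molecules of the two sides at ωB97M-V/def2-TZVP//B3LYP-D3(BJ)/def2-SVP in the gas phase.

That leaves the two para paths side by side. Computed, the barrier in electronic energy above the separated molecules at ωB97M-V/def2-TZVP//B3LYP-D3(BJ)/def2-SVP in the gas phase of the endo para path and that of the exo para path lie 0.3 kcal/mol apart, which counts as about the same. The verdict: the endo para path and the exo para path lie too close to name a winner.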